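`COC(=O)[C:6]1=[C:9](c2ccoc2)[C@@H:5]2CC[C@H:4]1[C:8]2=[O:7]`

C5-C8 and C4-C8 break in `COC(=O)[C:6]1=[C:9](c2ccoc2)[C@@H:5]2CC[C@H:4]1[C:8]2=[O:7]>>COC(=O)[C:6]1=[CH:4]CC[CH:5]=[C:9]1c1ccoc1.[C-:8]#[O+:7]`, C4-C6 and C5-C9 each rise to a double bond, and C9-C6 drops to a single bond. The step drawn here, read from left to right, is a cheletropic loss of carbon monoxide from a cyclic ketone to a diene.

What is the reactant? It is a bicyclic ketone: a six-membered carbocycle with one carbon-carbon double bond, spanned by a one-carbon carbonyl bridge.

Where do the labelled atoms stand in it? C4 and C5 are the bridgeheads, each with one hydrogen. C8 joins them and carries O7 as its carbonyl oxygen. Two further links run between C4 and C5: the pair C6 and C9, joined by the double bond, and an unlabelled pair of methylene carbons.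

What sits on the two alkene carbons? C6 is bonded to C4 and bears a methyl ester, attached through the ester's carbonyl carbon. C9 is bonded to C5 and bears a furan ring, attached through its beta carbon.

What stands on the product side? One molecule is the diene, a six-membered carbocycle whose two carbon-carbon double bonds lie on either side of one ring single bond. The other is carbon monoxide, made up of C8 and O7. It is drawn with a triple bond between them, a formal negative charge on C8 and a formal positive charge on O7.

The comparison is of electronic energies in the gas phase; a reaction energy is the difference between the separate, relaxed molecules of the two sides; the geometries come from B3LYP-D3(BJ)/def2-SVP and stay the same at both levels. For this step the calculation gives a reaction energy of 14.3 kcal/mol at B3LYP/def2-SVP and of 17.9 kcal/mol at B3LYP-D3(BJ)/def2-SVP: a shift of +3.6 kcal/mol. Within the class, over 454 counted steps, the median shift is +3.7 kcal/mol, with eight of ten between +2.7 kcal/mol and +4.2 kcal/mol; among those counted, this step lies inside that span. With a further step of this class in hand, its reaction energy at B3LYP/def2-SVP plus 3.7 kcal/mol stands for the one at B3LYP-D3(BJ)/def2-SVP, give or take 1.0 kcal/mol, that span's farthest reach from its median; the margin is on the shift between the two levels alone, not on how accurate either level is. This step by the rule: 14.3 kcal/mol plus 3.7 kcal/mol comes to 18.0 kcal/mol, where B3LYP-D3(BJ)/def2-SVP gives 17.9 kcal/mol; 0.1 kcal/mol apart, inside the margin. With the geometries unchanged, a better level, ωB97M-V/def2-TZVP, gives this step a reaction energy of +11.8 kcal/mol.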